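Student: When these two molecules join up, which of the two new bonds closes first, and how high is the hill?

Let us begin with what the drawings show. One partner is `Cl[C:4](=[CH2:2])[CH:8]=[O:5]`. Its chain of reacting atoms runs from the methylene carbon C2 through C4, which bears the chlorine, on to the aldehyde carbon C8 and its oxygen O5. The other partner is `C1CO[CH:7]=[CH:9]C1`, a six-membered ring with one oxygen in it. The ring oxygen is bonded to C7, and C7 is double-bonded to C9, whose other neighbour is a ring methylene group. In the product `Cl[C:4]1=[CH:8][O:5][C@H:9]2CCCO[C@H:7]2[CH2:2]1` two six-membered rings share the C7-C9 edge. To get there, C2-C7 forms and O5-C9 forms. C2-C4 drops to a single bond, C8-O5 drops to a single bond, C7-C9 drops to a single bond, and C4-C8 rises to a double bond. The reacting atoms make a ring of six atoms at the transition state, and the arrangement is exo.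

What would one expect from the drawings alone? The forecaster reasoned, mistakenly, that the ring oxygen of the second partner pushes electron density onto C7, so that C7 should be the nucleophilic end of that double bond; in an enol ether the oxygen makes the far carbon, here C9, the nucleophilic end. It thought that chlorine and the carbonyl group pull density away from C2, so that C2 should be the electrophilic end of the chain. The forecaster concluded that the carbon-carbon bond would change before the carbon-oxygen bond. It reasoned that the two partners suit each other enough that the path should still run in one stage. The forecaster judged that an advanced bond and a lagging bond would balance, so that the transition state should be central. The barrier was expected to be that of an activated cycloaddition, with a small penalty for the exo arrangement.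

Now we walk the path. Two conventions are needed: the level is B3LYP-D3(BJ)/def2-SVP in the gas phase and the energies are given in electronic energy, unless something else is named; a barrier is counted from the complex of the two partners; and by bond order is meant the Wiberg bond order in the IAO basis, by charge the IAO charge.

Look at the two gaps between the partners on the reactant side of the hill: 23% into the stretch of the path in which the bonds change, the electronic energy at B3LYP-D3(BJ)/def2-SVP in the gas phase stands at 22.0 kcal/mol above the complex of the two partners; C2-C7 is 2.23 Å long (bond order 0.20), O5-C9 is 2.38 Å long (0.11).

The next thing to ask about is the top. The computed climb along this path is a barrier in electronic energy above the complex of the two partners at B3LYP-D3(BJ)/def2-SVP in the gas phase that comes to 28.7 kcal/mol. Recomputing the energy on the same geometries gives a barrier in electronic energy above the complex of the two partners at ωB97M-V/def2-TZVP//B3LYP-D3(BJ)/def2-SVP in the gas phase that comes to 33.1 kcal/mol. On the height, then, the blind forecast of 15.0 kcal/mol for the barrier in electronic energy above the complex of the two partners at B3LYP-D3(BJ)/def2-SVP in the gas phase came out 13.7 kcal/mol too low.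

Where on the stretch does the top sit? The blind forecast that the transition state would be central holds: judged by how far the bond changes have come, the transition state is central.

Now go to the product end and look at the same two contacts again: 96% into the stretch of the path in which the bonds change, the electronic energy at B3LYP-D3(BJ)/def2-SVP in the gas phase stands at 1.9 kcal/mol above the complex of the two partners; C2-C7 is 1.55 Å long (bond order 0.95), O5-C9 is 1.66 Å long (0.82).

As to the sequence you asked about, the blind forecast that C2-C7 would change before O5-C9 along the path holds: along the path O5-C9 lags behind C2-C7.

That leaves the overall form of the profile: the forecast that the path would run in one stage holds: the path runs in one stage.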